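The bonds to be made and broken stand in the labelled reaction: `COC(=O)[C:3]1=[CH:2][CH:6]=[CH:1][S:8][C:4]1(C)C>>COC(=O)[C:3](/[CH:2]=[CH:6]\[CH:1]=[S:8])=[C:4](C)C`. S8-C4 breaks, and no new bond forms between atoms that were apart. In the reactant, C3, C2, C6, C1, S8 and C4 make a ring of six atoms, with double bonds at C3-C2 and C6-C1. The ester group sits on C3, and two methyl groups sit on C4. In the open product, S8 stands at the end of a chain on C1. As drawn, S8-C1 rises to a double bond, C4-C3 rises to a double bond, and C2-C6 rises to a double bond. C3-C2 drops to a single bond, and C6-C1 drops to a single bond.

As drawn, from left to right, this step is a six-electron ring opening of a 2H-thiopyran, in which the bond from sulfur to the saturated ring carbon breaks, to an open-chain thiocarbonyl compound with a cis middle double bond.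

The saddle point and the minima on both sides were optimised at B3LYP-D3(BJ)/def2-SVP, in the gas phase. Every other level here is a single point on those geometries. How high is the barrier at the geometry's own level? Read every energy as electronic energy at B3LYP-D3(BJ)/def2-SVP in the gas phase unless the sentence names something else, and every barrier as measured from the reactant at its lowest located minimum. The calculation gives a barrier above the reactant at its lowest located minimum, in electronic energy at B3LYP-D3(BJ)/def2-SVP in the gas phase that comes to 22.8 kcal/mol.

What energy separates the ring from the open chain at that level? This step carries a 17.8 kcal/mol reaction energy between the reactant and the product, each at its lowest located minimum, in electronic energy at B3LYP-D3(BJ)/def2-SVP in the gas phase.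

Next comes a level with the functional of the geometry's level and another basis set. What does a single point at this level give for the barrier? On those geometries, the computed value is a barrier above the reactant at its lowest located minimum, in electronic energy at B3LYP-D3(BJ)/6-31G(d)//B3LYP-D3(BJ)/def2-SVP in the gas phase that comes to 22.3 kcal/mol.

And the energy of the step as a whole? On the same geometries, the step carries a 15.6 kcal/mol reaction energy between the reactant and the product, each at its lowest located minimum, in electronic energy at B3LYP-D3(BJ)/6-31G(d)//B3LYP-D3(BJ)/def2-SVP in the gas phase.

How large is the shift in the barrier between these two levels? Going from B3LYP-D3(BJ)/def2-SVP to B3LYP-D3(BJ)/6-31G(d)//B3LYP-D3(BJ)/def2-SVP, in electronic energy in the gas phase, moves the barrier, counted from the reactant at its lowest located minimum, by 0.5 kcal/mol, which counts as about the same.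

One level remains, with another functional and another basis set. What barrier does this level give for the step that breaks S8-C4? In the calculation there stands a barrier above the reactant at its lowest located minimum, in electronic energy at ωB97X-D/6-311+G(d,p)//B3LYP-D3(BJ)/def2-SVP in the gas phase that comes to 27.6 kcal/mol.

What does the same level give for the product? The step here carries a 17.7 kcal/mol reaction energy between the reactant and the product, each at its lowest located minimum, in electronic energy at ωB97X-D/6-311+G(d,p)//B3LYP-D3(BJ)/def2-SVP in the gas phase.

And the shift in the barrier against the geometry's own level? Going from B3LYP-D3(BJ)/def2-SVP to ωB97X-D/6-311+G(d,p)//B3LYP-D3(BJ)/def2-SVP, in electronic energy in the gas phase, raises the barrier, counted from the reactant at its lowest located minimum, by 4.8 kcal/mol.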